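Which number is "the barrier" of this step, when several can be quoted for one saddle point?

Let's start with the structures: `CCOC(=O)/[C:5](=[CH:9]\COC[CH:1]=[CH2:7])[CH:8]=[CH2:4]>>CCOC(=O)[C:5]1=[CH:8][CH2:4][CH2:7][C@@H:1]2COC[C@@H:9]21`. C5 carries the ester group and is double-bonded to C9. C5 also holds C8, the inner carbon of a vinyl group with C4 at its end. C9 bears a tether of a methylene, an oxygen and another methylene, which ends at C1, and C1 is double-bonded to the terminal carbon C7.

The step drawn here, read from left to right, is an intramolecular Diels-Alder reaction.

Two bonds form, C9-C1 and C4-C7. C5-C8 rises to a double bond, while C9-C5, C8-C4 and C1-C7 each drop to a single bond. The product has a six-membered carbocycle fused to a five-membered ring that contains the oxygen. The transition state on this path is cis.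

The forecaster expected a cost for bringing the diene into the arrangement that can close. It reasoned that the ester group and the plain alkene would be a poor electronic match. It judged that the tether would make up for part of this, at a price of its own. For the reaction energy, the forecaster reasoned that trading two pi bonds for two sigma bonds should make the step strongly downhill. It expected the fused rings to take a little of that back.

Now for the calculation. Unless something else is named, an energy here is an electronic energy at ωB97M-V/def2-TZVP on geometries from B3LYP-D3(BJ)/def2-SVP in the gas phase and a barrier is counted from the reactant at its lowest located minimum. On those terms the step has a barrier that comes to 22.7 kcal/mol in electronic energy above the reactant at its lowest located minimum at ωB97M-V/def2-TZVP//B3LYP-D3(BJ)/def2-SVP in the gas phase. The blind forecast of 25.0 kcal/mol for the barrier in electronic energy above the reactant at its lowest located minimum at ωB97M-V/def2-TZVP//B3LYP-D3(BJ)/def2-SVP in the gas phase lies 2.3 kcal/mol over the calculated value.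

Next come the vibrations. Adding zero-point energy gives a barrier that comes to 23.8 kcal/mol in electronic energy with zero-point energy above the reactant at its lowest located minimum at ωB97M-V/def2-TZVP//B3LYP-D3(BJ)/def2-SVP in the gas phase. Enthalpy comes next, with a barrier that comes to 22.4 kcal/mol in enthalpy above the reactant at its lowest located minimum at ωB97M-V/def2-TZVP//B3LYP-D3(BJ)/def2-SVP in the gas phase. Free energy then brings a barrier that comes to 27.3 kcal/mol in free energy (harmonic, 1 atm) above the reactant at its lowest located minimum at ωB97M-V/def2-TZVP//B3LYP-D3(BJ)/def2-SVP in the gas phase.

The treatment of low modes after Grimme gives each vibration an entropy between that of a harmonic oscillator and that of a free rotor, closer to the rotor the softer the vibration, while zero-point energy and enthalpy stay harmonic. With that treatment the step has a barrier that comes to 26.0 kcal/mol in free energy (low modes after Grimme, 1 atm) above the reactant at its lowest located minimum at ωB97M-V/def2-TZVP//B3LYP-D3(BJ)/def2-SVP in the gas phase.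

The standard state comes last. The harmonic treatment there gives a barrier that comes to 27.3 kcal/mol in free energy (harmonic, 1 M) above the reactant at its lowest located minimum at ωB97M-V/def2-TZVP//B3LYP-D3(BJ)/def2-SVP in the gas phase. Its partner with the low-mode treatment is a barrier that comes to 26.0 kcal/mol in free energy (low modes after Grimme, 1 M) above the reactant at its lowest located minimum at ωB97M-V/def2-TZVP//B3LYP-D3(BJ)/def2-SVP in the gas phase.

Now the same saddle point at other levels. Keeping the structures of the saddle point and of the minima on both sides as B3LYP-D3(BJ)/def2-SVP gave them, the barrier in electronic energy above the reactant at its lowest located minimum in the gas phase is 17.4 kcal/mol at B3LYP-D3(BJ)/def2-SVP, 24.6 kcal/mol at B3LYP/6-31G(d), 21.3 kcal/mol at M06-2X/6-311+G(d,p), 22.4 kcal/mol at M06-2X/def2-TZVP and 22.7 kcal/mol at ωB97M-V/def2-TZVP. Each of these can also be taken against the level that supplied the geometries. Set against B3LYP-D3(BJ)/def2-SVP, B3LYP/6-31G(d)//B3LYP-D3(BJ)/def2-SVP raises the barrier, counted from the reactant at its lowest located minimum, by 7.2 kcal/mol; both barriers are in electronic energy in the gas phase. In the same way, set against B3LYP-D3(BJ)/def2-SVP, M06-2X/6-311+G(d,p)//B3LYP-D3(BJ)/def2-SVP raises the barrier, counted from the reactant at its lowest located minimum, by 3.9 kcal/mol; both barriers are in electronic energy in the gas phase. Lastly, set against B3LYP-D3(BJ)/def2-SVP, M06-2X/def2-TZVP//B3LYP-D3(BJ)/def2-SVP raises the barrier, counted from the reactant at its lowest located minimum, by 5.0 kcal/mol; both barriers are in electronic energy in the gas phase.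

That leaves where the step leads. The path ends on a reaction energy that comes to -40.6 kcal/mol in electronic energy between the minima at the two ends of the path at ωB97M-V/def2-TZVP//B3LYP-D3(BJ)/def2-SVP in the gas phase. The geometry's own level has a reaction energy that comes to -37.6 kcal/mol in electronic energy between the minima at the two ends of the path at B3LYP-D3(BJ)/def2-SVP in the gas phase. The step closes with a reaction energy that comes to -46.9 kcal/mol in electronic energy between the reactant and the product, each at its lowest located minimum at ωB97M-V/def2-TZVP//B3LYP-D3(BJ)/def2-SVP in the gas phase. The blind forecast of -36.0 kcal/mol for the reaction energy in electronic energy between the reactant and the product, each at its lowest located minimum at ωB97M-V/def2-TZVP//B3LYP-D3(BJ)/def2-SVP in the gas phase lies 10.9 kcal/mol over the calculated value.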